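What sits on the reacting atoms of `CC(C)OC[C:2]#[CH:3].C[BH:7]C>>CC(C)OC/[CH:2]=[CH:3]/[B:7](C)C`? The alkyne `[CH:3]#[C:2]COC(C)C` has its triple bond between C2 and C3. C3 is the terminal carbon of the chain, and its one other substituent is a hydrogen. C2 carries no hydrogen: its other neighbour is a methylene carbon, and that methylene carbon is bonded to an ether oxygen. The oxygen in turn carries an isopropyl group, so the ether oxygen stands one atom away from C2. The borane `C[BH:7]C` has a single boron atom, B7, and on it stand two methyl groups and the hydrogen H7. Those three are all that B7 carries.

As drawn, from left to right, this step is a hydroboration of an alkyne by a free monomeric borane, boron and hydrogen adding to one side over four centres.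

Which atom goes to which? B7 meets the terminal carbon, and C3-B7 forms. H7 moves from boron to the carbon that bears the methylene group, and C2-H7 forms. B7-H7 breaks. That makes two bonds formed and one broken, all in the same step.

What becomes of the bond between the two alkyne carbons? C3-C2 is triple in the alkyne and is drawn double in the product.

What do the reacting atoms bear in the product `C[B:7](C)/[CH:3]=[CH:2]/COC(C)C`? C3 carries B7, its own hydrogen and the double bond to C2. C2 carries the former H7, the methylene carbon and the same double bond. Each carbon of the new double bond thus bears one hydrogen and one further group. As drawn, B7 on C3 and the methylene carbon on C2 stand trans across that double bond. B7 still has three substituents, the two methyl groups and now C3, where H7 stood in the borane.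

Which parts stay as they were? The two methyl groups keep their bonds to B7. The methylene carbon keeps its bonds to C2 and to the ether oxygen, and the oxygen keeps its bond to the isopropyl group. The drawn changes are confined to C2, C3, B7 and H7.

A bond's progress is the share made of its change in Wiberg bond order from end to end of the path; the energies, electronic, in the gas phase, at B3LYP-D3(BJ)/def2-SVP, count from the complex of the two partners. 4.8 kcal/mol up to the saddle point, -51.3 kcal/mol from end to end of the path. The saddle point has C3-B7 at 1.77 Å (bond order 0.55), C2-H7 at 1.85 Å (bond order 0.12) and B7-H7 at 1.25 Å (bond order 0.76). There the three forming and breaking bonds have come 28% of their way on the mean; in its class, 92 steps computed alike, the median is 28% and eight of ten lie between 21% and 34%: this step lies inside that span. Up to a reaction energy of -48.9 kcal/mol, their median, these steps make up the more downhill half, with saddle points at a median of 26%; the other half at 29%: 3 points apart, the more downhill half the less far along, but step by step the tie is weak (a correlation of +0.27 between reaction energy and progress; under +0.50): in this class the two halves do not part clearly; this step is of the more downhill half. Three classes, computed alike and ordered by their median reaction energies, each with that median and, behind it, the median of how far the bonds have come at its saddle points: this step's own class, 92 steps: -48.9 kcal/mol, 28%; 37 steps of the kind a [2+2] cycloaddition of two ketenes to a cyclobutane-1,3-dione: -27.5 kcal/mol, 39%; 35 steps of the kind a 1,5-shift of an acyl group from oxygen to nitrogen: -6.4 kcal/mol, 37%. On a next step of this step's class allow for 7 points to either side of the class's median: eight of ten or more of its steps lie within that.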